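What does this step do to its atoms, and what barrier does the calculation give for it?

Take the reaction as drawn: `CC(=O)[C:8](C)=[N+:5]=[N-:2].Br[C:7]#[CH:9]>>CC(=O)[C@:8]1(C)[N:5]=[N:2][CH:9]=[C:7]1Br`. Begin with the groups on the reacting atoms. On the left stands the diazo compound `CC(=O)[C:8](C)=[N+:5]=[N-:2]`. Its carbon C8 carries a methyl group and an acetyl group, and the carbonyl carbon of that acetyl group is bonded directly to C8; C8 bears no hydrogen. C8 is drawn with a double bond to N5, and N5 with a double bond to the terminal nitrogen N2. N5 has the formal positive charge and N2 the formal negative charge. The partner is the alkyne `Br[C:7]#[CH:9]`. Its C7 carries a bromine atom, its C9 a hydrogen atom, and C7-C9 is a triple bond.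

The step drawn here, read from left to right, is a 1,3-dipolar cycloaddition of a diazo compound to an alkyne.

Now trace the labels across the arrow. Two bonds form, and each joins one molecule to the other. C8-C7 forms between the diazo carbon and the carbon bearing bromine. N2-C9 forms between the terminal nitrogen and the carbon bearing hydrogen. C8-N5 drops to a single bond. C7-C9, a triple bond on the left, stands as a double bond on the right. N5-N2 is drawn as a double bond on both sides of the arrow, and the two formal charges are gone from the drawing. No bond is drawn as broken.

New in `CC(=O)[C@:8]1(C)[N:5]=[N:2][CH:9]=[C:7]1Br` is a five-membered ring closed by those two bonds. C8 now has four singly bonded neighbours and is drawn with a defined configuration, its methyl and acetyl groups standing on a ring carbon, and the bromine atom stands on the ring at C7.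

Electronic energies in the gas phase, barriers from the separated molecules; both levels on geometries from B3LYP-D3(BJ)/def2-SVP.

This step's barrier is 12.2 kcal/mol at B3LYP-D3(BJ)/def2-SVP and 15.0 kcal/mol at B3LYP-D3(BJ)/def2-TZVP: it moves by +2.8 kcal/mol.

Eight of ten of the 226 steps of its class computed alike show a move between +1.8 kcal/mol and +4.6 kcal/mol, with a median of +2.8 kcal/mol: this step lies inside that span.

In eight of ten or more of these steps the class's median, added to the barrier at B3LYP-D3(BJ)/def2-SVP, gave the barrier at B3LYP-D3(BJ)/def2-TZVP to within 1.8 kcal/mol: on a next step of the class computed alike allow for that much.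

For this step too the sum came within the allowance: 15.0 kcal/mol, 0.0 kcal/mol from its barrier at B3LYP-D3(BJ)/def2-TZVP.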